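`CC[CH:7]=[N+:3]=[N-:2].C/[CH:1]=[CH:5]/C=O`

The ring of five reacting atoms at the saddle point, C7, N3, N2, C1 and C5, is assembled from the two partners of this reaction: `CC[CH:7]=[N+:3]=[N-:2].C/[CH:1]=[CH:5]/C=O>>CC[C@@H:7]1[N:3]=[N:2][C@@H:1](C)[C@@H:5]1C=O`. Three of the five belong to the diazo compound: C7 carries the ethyl group and one hydrogen, N3 stands in the middle of the chain, and N2 is its terminal atom. As drawn, N3 bears a formal positive charge and N2 a formal negative one. The other two belong to the unsaturated aldehyde: C1 carries the methyl group, C5 carries the formyl group, and the two groups stand trans across the double bond between them. Reading across the arrow, two new bonds are needed. C7-C5 forms between the diazo carbon and the carbon bearing the formyl group, and N2-C1 forms between the terminal nitrogen and the carbon bearing the methyl group. C7-N3 drops to a single bond, and C5-C1 drops to a single bond. N3-N2 is drawn as a double bond on both sides of the arrow. Every atom of both partners stays in the product. The product is a five-membered ring of C7, N3, N2, C1 and C5, with the formal charges gone. Counting neighbours gives the same account: C7, C5 and C1 each go from three neighbours to four, N2 goes from one to two, and N3 keeps its two. The ethyl, methyl and formyl groups stand outside that ring, and each of the three ring carbons carries one of them and one hydrogen. In the transition state between these structures, the aldehyde's carbonyl group is s-trans to the reacting C5-C1 double bond. The structures leave one thing open: the height of the saddle point above the complex of the two partners.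

No structure was relaxed in a solvent: each number there rests on single points at the gas-phase geometries and is set against the gas phase; energies are electronic, at B3LYP-D3(BJ)/def2-SVP, the barrier counted from the complex of the two partners; 0.5 kcal/mol or less counts as about the same. The calculation gives this step a barrier of 14.4 kcal/mol in the gas phase. For acetonitrile, the conductor-like model lowers the barrier by 0.4 kcal/mol; SMD lowers it by 0.3 kcal/mol: both count as about the same as in the gas phase. For toluene, the conductor-like model lowers the barrier by 0.2 kcal/mol; SMD leaves it unchanged to the tenth of a kcal/mol: both count as about the same as in the gas phase. Between the two solvents in the conductor-like model the barrier differs by 0.2 kcal/mol, which counts as about the same. Charges are IAO charges. The labelled atoms are the diazo carbon C7, the nitrogens N3 and N2, and the alkene carbons C1 and C5; at them C7-C5 forms, N2-C1 forms, C7-N3 drops to a single bond and C5-C1 drops to a single bond. At the transition state the labelled atoms bear 0.27 e less charge, signs aside, than at the reactant end of the path. Of every 100 steps computed alike whose labelled atoms bear over 0.10 e less charge, signs aside, at the transition state, acetonitrile in the conductor-like model lowers the barrier in 31, leaves it about the same in 37 and raises it in 32: this step is one of the 37 with about the same barrier; in SMD acetonitrile leaves this step's barrier about the same.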